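Read as drawn, `COc1ccc([C:3]#[N+:8][O-:9])cc1` carries a para-methoxyphenyl ring on C3, while `C[C:1]1=[CH:2]C1` carries a methyl group on C1 and a lone hydrogen on C2. The methoxy group stands para to C3 on its benzene ring, and that ring is the one substituent of the three-atom chain C3, N8, O9. Within this chain, C3 is triply bonded to N8, N8 bears the formal positive charge, and O9, singly bonded to N8, bears the formal negative charge. The partner is a small ring: C1 and C2 are its two doubly bonded carbons, and the third member is a methylene carbon joined to both.

In the reaction, the two ends of the chain add across that double bond: C3-C2 forms and O9-C1 forms, and the reacting atoms make up a ring of five atoms at the transition state. As drawn, C3-N8 goes from a triple to a double bond, and C2-C1 drops to a single bond.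

The product, `COc1ccc([C:3]2=[N:8][O:9][C@@:1]3(C)C[C@@H:2]23)cc1`, carries no formal charges. Its five-membered ring runs C3, N8, O9, C1, C2 and is fused to the three-membered ring through the bond between C1 and C2. The para-methoxyphenyl ring stays on C3, now the ring carbon doubly bonded to N8. The methyl group stays on C1, which also holds O9, C2 and the methylene carbon. The hydrogen stays on C2, which also holds C3, C1 and the methylene carbon. The methylene carbon gains no new bond, and C1 and C2 are the two stereocentres drawn in the product.

This reaction's class has a card, which rests on 54 reactions of our own computing; each is, as drawn, a 1,3-dipolar cycloaddition of a nitrile oxide to an alkene, and has a path that joins its two ends; all of them pair a nitrile oxide with a cyclopropene. A barrier counts from the separated molecules; all energies are electronic, at ωB97M-V/def2-TZVP//B3LYP-D3(BJ)/def2-SVP in the gas phase. From 8.6 kcal/mol to 12.7 kcal/mol run the middle eight tenths of the card's barriers; the median of all is 9.7 kcal/mol. With each member left out in turn, the median of the others misses its barrier by 1.4 kcal/mol on the mean and comes within two kcal/mol for 70% of them. Made without this reaction, the estimate is 9.7 kcal/mol. Calculated, the barrier is 10.0 kcal/mol. That lies inside the span of the card's middle eight tenths. The estimate is 0.3 kcal/mol too low; this miss is smaller than the card's mean error, 1.4 kcal/mol. At the saddle point, C3-C2: between 2.26 Å and 2.31 Å in eight of ten of the card's reactions, 2.28 Å by the card's estimate, 2.27 Å in the calculation; O9-C1: between 2.35 Å and 2.52 Å in eight of ten of the card's reactions, 2.43 Å by the card's estimate, 2.44 Å in the calculation. As judged by how far its bonds have changed, the saddle point is early.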